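Notes to self on one step: `O[C@@H]1/C(CC[C@H]1C[N:4]1CCCCC1)=C/c1ccc(cc1)OC.[CH3:3][Br:1]>>COc1ccc(/C=C2/[C@H]([C@H](C[N+:4]3(CCCCC3)[CH3:3])CC2)O)cc1.[Br-:1]`.

On seeing the structures the forecaster pictured N4 attacking C3 opposite Br1 to give a cation and a bromide anion. It reasoned that separating charge would be costly, and that the transition state should therefore be fairly late and strongly polar. The forecaster judged the piperidine nitrogen a good nucleophile and the methyl group an easy target. It also expected bromide to be a good leaving group. The large substrate should stabilize the developing dipole better than a small amine could. Weak attraction between the two molecules was thought to lower the energy of the transition state. These points should pull the barrier down, despite the cost of separating charge. The hydroxyl group might tie up the nitrogen lone pair in the reactant at a small cost, but it could also turn its dipole toward the growing positive charge, and the forecaster assumed that the two effects would roughly cancel. The forecaster concluded with one figure for the barrier. For the geometry, the forecaster expected C3-Br1 to be clearly stretched at the saddle point, with bromide departure advanced. It expected N4-C3 to stay clearly above its final length. It argued that a good nucleophile would keep that distance from being shorter, while the charge penalty would keep the transition state from being early.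

The substrate as drawn has a six-membered piperidine ring, joined through a methylene group to a five-membered carbon ring that bears the hydroxyl group. In the drawn product N4 carries four carbon substituents and a formal positive charge; N4-C3 is the new bond and C3-Br1 is lost.

The drawing shows a halide displacement at carbon by a tertiary amine. The origin of the energies and structures is the neural network potential OrbMol v2. Gas-phase electronic energy is meant, measured from the separated molecules, if nothing else is said.

The step comes with a barrier of 22.4 kcal/mol. The blind guess of 14.0 kcal/mol for the barrier turned out 8.4 kcal/mol too low. The path was traced from a single initial conformer.

Now the geometry of the saddle point. The computed structure shows an angle N4-C3-Br1 of 176° in the transition structure. GFN2-xTB supplied both the charges and the Wiberg bond orders. The two changing bonds there carry an N4-C3 bond order of 0.38 at the transition state and a C3-Br1 bond order of 0.55. On the charges, the substrate has given up charge at the transition state, and the bromomethane has taken up charge at the transition state.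

Then the lengths, one bond at a time. Bromomethane has C3-Br1 of length 1.94 Å at the path's reactant end, and the saddle point shows a C3-Br1 length of 2.46 Å in the transition structure. The guess of 2.45 Å for C3-Br1 ended up 0.01 Å too short. The cation of the product has an N4-C3 separation of 1.50 Å at the path's end, and the saddle point shows an N4-C3 length of 1.97 Å at the saddle. The forecast of 2.08 Å for N4-C3 ended up 0.11 Å too long. The potential was trained to match ωB97M-V in def2-TZVPD.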